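`COC(OC)[C:7]1=[CH:4][CH:9]=[CH:6][S:5][C:1]1(C)C`

The saturated ring carbon C1 carries two methyl groups and is bonded to S5 and to C7, and C7 bears a dimethoxymethyl group. On the other side of S5 stands C6, which is joined by a double bond to C9. The step is drawn as `COC(OC)[C:7]1=[CH:4][CH:9]=[CH:6][S:5][C:1]1(C)C>>COC(OC)[C:7](/[CH:4]=[CH:9]\[CH:6]=[S:5])=[C:1](C)C`. As drawn, from left to right, this step is a six-electron ring opening of a 2H-thiopyran, in which the bond from sulfur to the saturated ring carbon breaks, to an open-chain thiocarbonyl compound with a cis middle double bond. In the drawing, S5-C1 breaks. C1-C7 rises to a double bond, S5-C6 rises to a double bond and C4-C9 rises to a double bond. C7-C4 drops to a single bond and C9-C6 drops to a single bond.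

What should this exchange of bonds cost? The forecaster reasoned that a carbon-sulfur double bond holds only a weak pi bond. It argued that losing the single bond S5-C1 to gain that thiocarbonyl should be uphill. The two methyl groups would then stand on a tetrasubstituted alkene, and the forecaster expected that to offset only part of the cost. The forecaster thought the long, polarizable carbon-sulfur bond should stretch easily. It expected the endothermic opening to push the saddle point late and lift it above the product.

The height of the saddle point comes next. Barriers are counted from the reactant at its lowest located minimum; unless something else is named they are given in electronic energy, in the gas phase, at ωB97M-V/def2-TZVP//B3LYP-D3(BJ)/def2-SVP. The calculation finds a barrier of 32.4 kcal/mol in electronic energy above the reactant at its lowest located minimum at ωB97M-V/def2-TZVP//B3LYP-D3(BJ)/def2-SVP in the gas phase. On this climb, the blind forecast of 31.0 kcal/mol for the barrier in electronic energy above the reactant at its lowest located minimum at ωB97M-V/def2-TZVP//B3LYP-D3(BJ)/def2-SVP in the gas phase was 1.4 kcal/mol too low, which counts as a hit.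

That figure is a bare electronic energy, and other kinds of energy can be quoted for the same saddle point. Zero-point energy is the vibrational energy that a molecule retains even in its lowest state. With that term included, the same saddle point stands at a barrier of 30.6 kcal/mol in electronic energy with zero-point energy above the reactant at its lowest located minimum at ωB97M-V/def2-TZVP//B3LYP-D3(BJ)/def2-SVP in the gas phase. Enthalpy brings a barrier of 30.9 kcal/mol in enthalpy above the reactant at its lowest located minimum at ωB97M-V/def2-TZVP//B3LYP-D3(BJ)/def2-SVP in the gas phase. The step to free energy brings a barrier of 29.7 kcal/mol in free energy (harmonic, 1 atm) above the reactant at its lowest located minimum at ωB97M-V/def2-TZVP//B3LYP-D3(BJ)/def2-SVP in the gas phase. A separate treatment of the low modes yields a barrier of 30.0 kcal/mol in free energy (low modes after Grimme, 1 atm) above the reactant at its lowest located minimum at ωB97M-V/def2-TZVP//B3LYP-D3(BJ)/def2-SVP in the gas phase. A change of standard state gives a barrier of 29.7 kcal/mol in free energy (harmonic, 1 M) above the reactant at its lowest located minimum at ωB97M-V/def2-TZVP//B3LYP-D3(BJ)/def2-SVP in the gas phase. The same change, with the low modes treated separately, gives a barrier of 30.0 kcal/mol in free energy (low modes after Grimme, 1 M) above the reactant at its lowest located minimum at ωB97M-V/def2-TZVP//B3LYP-D3(BJ)/def2-SVP in the gas phase.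

The level of theory is the remaining variable on this saddle point. Keeping the structures of the saddle point and of the minima on both sides as B3LYP-D3(BJ)/def2-SVP gave them, the barrier in electronic energy above the reactant at its lowest located minimum in the gas phase is 24.2 kcal/mol at B3LYP-D3(BJ)/def2-SVP, 23.4 kcal/mol at B3LYP-D3(BJ)/6-31G(d), 30.6 kcal/mol at M06-2X/6-31G(d) and 32.4 kcal/mol at ωB97M-V/def2-TZVP. Set against the level of the geometries, going from B3LYP-D3(BJ)/def2-SVP to B3LYP-D3(BJ)/6-31G(d)//B3LYP-D3(BJ)/def2-SVP, in electronic energy in the gas phase, moves the barrier, counted from the reactant at its lowest located minimum, by 0.8 kcal/mol, which counts as about the same. The second comparison takes the same starting point: going from B3LYP-D3(BJ)/def2-SVP to M06-2X/6-31G(d)//B3LYP-D3(BJ)/def2-SVP, in electronic energy in the gas phase, raises the barrier, counted from the reactant at its lowest located minimum, by 6.4 kcal/mol.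

The path ends at the open-chain thiocarbonyl compound `COC(OC)C(/C=C\C=S)=C(C)C`. The calculation shows a 26.4 kcal/mol reaction energy in electronic energy between the minima at the two ends of the path at ωB97M-V/def2-TZVP//B3LYP-D3(BJ)/def2-SVP in the gas phase. The geometry's own level has a 20.7 kcal/mol reaction energy in electronic energy between the minima at the two ends of the path at B3LYP-D3(BJ)/def2-SVP in the gas phase. The two sides show a 23.2 kcal/mol reaction energy in electronic energy between the separate, relaxed molecules of the two sides at ωB97M-V/def2-TZVP//B3LYP-D3(BJ)/def2-SVP in the gas phase. The blind forecast of 14.0 kcal/mol for the reaction energy in electronic energy between the separate, relaxed molecules of the two sides at ωB97M-V/def2-TZVP//B3LYP-D3(BJ)/def2-SVP in the gas phase was 9.2 kcal/mol too low.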